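`O=c1n(C2CCCC2)c2nc(ncc2c(C)c1C(C)=O)Nc1ccc(cn1)[N:7]1[C@@H:1]([CH3:2])[CH2:3][O:6][CH2:8][C@@H:5]1[CH3:4]`

I start with the rings. A pyrimidine is fused to a pyridone, and that pair carries an acetyl, a methyl and, on its ring nitrogen, a cyclopentyl. An amine bridge joins the pyrimidine to a pyridine, and the pyridine holds a morpholine through N7. Here is the molecule: `O=c1n(C2CCCC2)c2nc(ncc2c(C)c1C(C)=O)Nc1ccc(cn1)[N:7]1[C@@H:1]([CH3:2])[CH2:3][O:6][CH2:8][C@@H:5]1[CH3:4]`. The source of both geometries and energies is OrbMol v2 (a neural network potential). I read the moving part as the ring path C5-C8-O6-C3-C1-N7, closed by the bond N7-C5. The motion is a morpholine ring leaving its chair. I see the methyl C2 on C1 and the methyl C4 on C5. The chair is the one in which C4 on C5 is axial and C2 on C1 is equatorial. Whether this chair is the lower of the two was not computed.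

The forecaster began with the methyl-bearing carbons C1 and C5 flanking N7, and reasoned that an axial and an equatorial methyl sat on opposite faces and gave the ring a near rotational symmetry. It judged the chair already strained: the equatorial C2 lay near the pyridine plane and pressed on an ortho hydrogen, which forced the aryl group to turn and kept N7 partly pyramidal. It weighed the axial C4 as a further contact with the axial hydrogen at C1 across the ring, softened by O6 removing one such partner. Taking plain morpholine as a yardstick, it argued that both the barrier and the twist-boat energy came down here, since opposite-face methyls suited a twist form, moved away from the aryl plane and let N7 flatten toward the pyridine. It counted the torsional cost around C3-O6 and C8-O6 as small, oxygen carrying no hydrogens, and it set aside the distant bicyclic part with its acetyl and cyclopentyl groups. It settled on a moderate barrier, with the twist-boat still above the chair.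

Now I turn to the calculation. The ring starts as a chair and ends as a twist-boat. The ring's puckering amplitude is 0.55 Å in the chair, 0.51 Å at the saddle and 0.74 Å in the twist-boat. The sum of the three bond angles at N7 moves from about 345° through 353° at the saddle point to about 350°. Gas-phase electronic energy is meant, counted from the starting form, where nothing else is named. The path passes through a saddle point 10.8 kcal/mol above the start in electronic energy. The path was followed from a single initial conformer. On the barrier in electronic energy the forecaster gave 8.0 kcal/mol, which is 2.8 kcal/mol too low. Adding thermal terms, I get a barrier of 10.6 kcal/mol in free energy at 298 K, Grimme's treatment of low modes. The end lies 2.9 kcal/mol above the start in electronic energy. The forecast of 3.5 kcal/mol for the end minus the start in electronic energy was 0.6 kcal/mol too high. The free energy of the step at 298 K comes to 2.7 kcal/mol. From the end, I face a barrier of 7.9 kcal/mol in electronic energy for the way back. The potential imitates ωB97M-V with def2-TZVPD. I keep a last note for myself. This is the first leg of a ring inversion; the way on to the other chair was not computed.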